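`COC(=O)[C:8](Br)=[CH2:2].C[C:9](=[O:1])[O:6][OH:4]`

Three bonds have to be made in this step, C2-O4, C8-O4 and H4-O1, and two have to be given up, for O4-H4 breaks and O4-O6 breaks. The alkene `[CH2:2]=[C:8](Br)C(=O)OC` carries a bromine atom and a methyl ester group on C8, while C2 is a methylene end. The peracid `C[C:9](=[O:1])[O:6][OH:4]` holds O4 at the end of its chain, bonded to O6 and to H4. The products are the three-membered cyclic ether `COC(=O)[C@@:8]1(Br)[CH2:2][O:4]1` and the acid `C[C:9](=[O:6])[OH:1]`, in which the former H4 sits on O1. In the drawn structures C2-C8 drops to a single bond, and within the carboxyl group O6-C9 rises to a double bond while C9-O1 drops to a single bond. The saddle point found for this step has the carbonyl group of the methyl ester s-cis to the reacting C2-C8 double bond. How high does it lie above the two molecules, and what does the answer depend on? A convention comes before any value: unless something else is named, an energy here is an electronic energy at ωB97M-V/def2-TZVP on geometries from B3LYP-D3(BJ)/def2-SVP in the gas phase, and a barrier is counted from the separated molecules. Under that convention the computed result is a barrier of 29.5 kcal/mol in electronic energy above the separated molecules at ωB97M-V/def2-TZVP//B3LYP-D3(BJ)/def2-SVP in the gas phase.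

The kind of energy is varied next. Zero-point energy is the vibrational energy that a molecule keeps even in its lowest quantum state. With this term included, the saddle point stands at a barrier of 29.3 kcal/mol in electronic energy with zero-point energy above the separated molecules at ωB97M-V/def2-TZVP//B3LYP-D3(BJ)/def2-SVP in the gas phase. The thermal step that comes next yields a barrier of 29.4 kcal/mol in enthalpy above the separated molecules at ωB97M-V/def2-TZVP//B3LYP-D3(BJ)/def2-SVP in the gas phase. What does the free energy bring? It appears as a barrier of 40.6 kcal/mol in free energy (harmonic, 1 atm) above the separated molecules at ωB97M-V/def2-TZVP//B3LYP-D3(BJ)/def2-SVP in the gas phase. As for the size of this change, going from electronic energy to free energy (harmonic, 1 atm) at B3LYP-D3(BJ)/def2-SVP in the gas phase raises the barrier, counted from the separated molecules, by 11.0 kcal/mol. Treating the low modes differently leads to a barrier of 42.0 kcal/mol in free energy (low modes after Grimme, 1 atm) above the separated molecules at ωB97M-V/def2-TZVP//B3LYP-D3(BJ)/def2-SVP in the gas phase. A change of standard state then leaves a barrier of 40.1 kcal/mol in free energy (low modes after Grimme, 1 M) above the separated molecules at ωB97M-V/def2-TZVP//B3LYP-D3(BJ)/def2-SVP in the gas phase.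

The level of theory is the remaining variable, with all structures held fixed. Side by side, on the geometries optimised at B3LYP-D3(BJ)/def2-SVP, the saddle point's and those of the minima on both sides, the barrier in electronic energy above the separated molecules in the gas phase comes to 15.9 kcal/mol at B3LYP-D3(BJ)/def2-SVP, 14.6 kcal/mol at B3LYP-D3(BJ)/6-31G(d), 32.2 kcal/mol at M06-2X/def2-TZVP, 20.7 kcal/mol at PBE0-D3(BJ)/def2-TZVP and 29.5 kcal/mol at ωB97M-V/def2-TZVP. Each of these can be referred to the level of the geometries. For one functional, set against B3LYP-D3(BJ)/def2-SVP, M06-2X/def2-TZVP//B3LYP-D3(BJ)/def2-SVP raises the barrier, counted from the separated molecules, by 16.3 kcal/mol, both in electronic energy in the gas phase. For another, set against B3LYP-D3(BJ)/def2-SVP, PBE0-D3(BJ)/def2-TZVP//B3LYP-D3(BJ)/def2-SVP raises the barrier, counted from the separated molecules, by 4.8 kcal/mol, both in electronic energy in the gas phase. With only the basis set exchanged, set against B3LYP-D3(BJ)/def2-SVP, B3LYP-D3(BJ)/6-31G(d)//B3LYP-D3(BJ)/def2-SVP lowers the barrier, counted from the separated molecules, by 1.3 kcal/mol, both in electronic energy in the gas phase.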